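What happens to the bonds in the following step, and where does its barrier stand among the steps of its class? In `COC(=O)[C:3](C#N)=[N+:4]=[N-:5].N#CC[N:6]=[CH2:2]>>COC(=O)[C@@:3]1(C#N)[N:4]=[N:5][N:6](CC#N)[CH2:2]1`, C3 carries an ester group and a cyano group, N6 carries a cyanomethyl group, and C2 carries two hydrogens. As drawn, from left to right, this step is a 1,3-dipolar cycloaddition of a diazo compound to an imine. In the diazo compound, C3 is doubly bonded to N4, and N4 is doubly bonded to the terminal nitrogen N5; N4 bears a formal positive charge and N5 a formal negative charge. In the imine, C2 is the methylene end of the double bond to N6. Two bonds form: C3-C2 joins the diazo carbon to the methylene end of the imine, and N5-N6 joins the terminal nitrogen of the diazo compound to the imine nitrogen. C3-N4 drops to a single bond, and C2-N6 drops to a single bond. The product has a new five-membered ring and no formal charges: C3 now bears the ester group, the cyano group, N4 and C2; N6 bears the cyanomethyl group, N5 and C2; and C2 bears its two hydrogens, C3 and N6. Barriers from the separated molecules, in electronic energy, in the gas phase, on geometries optimised at B3LYP-D3(BJ)/def2-SVP. This step's barrier is 17.6 kcal/mol at B3LYP-D3(BJ)/def2-SVP and 22.6 kcal/mol at ωB97M-V/def2-TZVP: it moves by +5.0 kcal/mol. Of its class 67 steps are computed alike: for them that move has a median of +3.1 kcal/mol, and eight of ten lie between +2.0 kcal/mol and +4.2 kcal/mol: this step lies over the upper end of that span. What carries over to a next step computed alike is the barrier at B3LYP-D3(BJ)/def2-SVP plus the class's median, with an allowance of 1.1 kcal/mol, as an estimate of the barrier at ωB97M-V/def2-TZVP: in the class itself that held for eight of ten or more of the steps. Left as it stands, this step's 17.6 kcal/mol at B3LYP-D3(BJ)/def2-SVP lies 5.0 kcal/mol from its barrier at ωB97M-V/def2-TZVP; adding the median gives 20.7 kcal/mol and leaves 1.9 kcal/mol: outside the allowance. This step is itself among the 67 steps counted.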